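How high is the barrier of this step, and how far does that number differ from one level of theory to another?

In `c1ccc([C:5]#[CH:8])nc1.C[S:1][OH:9]>>C[S@@:1](/[CH:8]=[CH:5]/c1ccccn1)=[O:9]`, the alkyne carbon C5 carries the pyridine ring through the ring carbon next to nitrogen, and C8 is the terminal carbon with its own hydrogen. In the other molecule, S1 carries a methyl group and O9, and O9 holds H9. On the right, S1 stands on C8, the former H9 stands on C5, and the pyridine ring and the methyl group remain where they were. Two bonds form, C5-H9 and C8-S1, and one breaks, O9-H9. C5-C8, drawn triple on the left, is drawn double on the right, and S1-O9 goes from single to double.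

The step drawn here, read from left to right, is a syn addition of a sulfenic acid to an alkyne over five centres, giving the vinyl sulfoxide.

The saddle point and the minima on both sides were optimised at B3LYP-D3(BJ)/def2-SVP. The levels B3LYP/def2-SVP and ωB97X-D/def2-SVP are single points on those structures. How high is the barrier where the structures were found? What do the two single points give for the barrier? And what energy lies between the two sides at each level?

For the numbers, unless the sentence names something else, read every energy as electronic energy at B3LYP-D3(BJ)/def2-SVP in the gas phase and every barrier as measured from the separated molecules. The calculation finds a barrier of 8.0 kcal/mol at B3LYP-D3(BJ)/def2-SVP in the gas phase, in electronic energy, above the separated molecules. For the step as a whole, it has a -30.5 kcal/mol reaction energy at B3LYP-D3(BJ)/def2-SVP in the gas phase, in electronic energy, between the separate, relaxed molecules of the two sides.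

Take the dispersion term away and the single point is B3LYP/def2-SVP. Here the step has a barrier of 13.4 kcal/mol at B3LYP/def2-SVP//B3LYP-D3(BJ)/def2-SVP in the gas phase, in electronic energy, above the separated molecules. Its two sides are set apart by a -24.9 kcal/mol reaction energy at B3LYP/def2-SVP//B3LYP-D3(BJ)/def2-SVP in the gas phase, in electronic energy, between the separate, relaxed molecules of the two sides. At B3LYP-D3(BJ)/def2-SVP, in electronic energy, the D3(BJ) dispersion term lowers the barrier, counted from the separated molecules, by 5.4 kcal/mol.

The remaining single point on these structures is ωB97X-D/def2-SVP. It yields a barrier of 12.5 kcal/mol at ωB97X-D/def2-SVP//B3LYP-D3(BJ)/def2-SVP in the gas phase, in electronic energy, above the separated molecules. For the step as a whole, it yields a -29.4 kcal/mol reaction energy at ωB97X-D/def2-SVP//B3LYP-D3(BJ)/def2-SVP in the gas phase, in electronic energy, between the separate, relaxed molecules of the two sides. With B3LYP-D3(BJ)/def2-SVP as the reference, ωB97X-D/def2-SVP//B3LYP-D3(BJ)/def2-SVP gives a barrier, counted from the separated molecules, that is 4.5 kcal/mol higher, in electronic energy in the gas phase.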